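Looking at what sits on the reacting atoms in `C[N:2]=[C:3]=Nc1ccccn1.[O:9]=[CH:8][OH:7]>>C[NH:2]/[C:3](=N/c1ccccn1)[O:9][CH:8]=[O:7]`: N2 carries a methyl group and is doubly bonded to C3. C3 is the central carbon, with N2 on one side and a second nitrogen on the other. That second nitrogen carries a pyridine ring, attached through the ring carbon next to the ring nitrogen. In the acid, C8 carries one hydrogen, the doubly bonded O9 and the singly bonded O7, and O7 carries H7.

The step drawn here, read from left to right, is an addition of a carboxylic acid to a carbodiimide over a ring of six, giving the O-acylisourea.

Bookkeeping from the drawing: two bonds form and one breaks. N2-H7 forms, C3-O9 forms, and O7-H7 breaks. N2-C3 drops to a single bond. O9-C8 drops to a single bond as well, and C8-O7 rises to a double bond. The second nitrogen stays doubly bonded to C3, and the ring nitrogen has no drawn part in the change. On the product side, C3 therefore carries three heteroatoms: N2, the second nitrogen and O9.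

The saddle point and the minima on both sides were optimised at B3LYP-D3(BJ)/def2-SVP in the gas phase. Every other level in these notes is a single point on those geometries. Open questions for later me: how high is the barrier at each level, and how far does each level sit from the geometry's own number? And what does each level give for the whole step?

What follows is electronic energy at B3LYP-D3(BJ)/def2-SVP in the gas phase, with each barrier counted from the separated molecules, wherever nothing else is named.

Shifts come first. Start with the level that changes the basis set alone: with B3LYP-D3(BJ)/def2-SVP as the reference, B3LYP-D3(BJ)/def2-TZVP//B3LYP-D3(BJ)/def2-SVP gives a barrier, counted from the separated molecules, that is 5.1 kcal/mol higher, in electronic energy in the gas phase. Next is the level that keeps that new basis set under another functional name: with B3LYP-D3(BJ)/def2-SVP as the reference, ωB97X-D/def2-TZVP//B3LYP-D3(BJ)/def2-SVP gives a barrier, counted from the separated molecules, that is 7.8 kcal/mol higher, in electronic energy in the gas phase. Then comes the level with a functional and a basis set of its own: with B3LYP-D3(BJ)/def2-SVP as the reference, M06-2X/6-31G(d)//B3LYP-D3(BJ)/def2-SVP gives a barrier, counted from the separated molecules, that is 4.7 kcal/mol higher, in electronic energy in the gas phase.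

Now the barriers themselves, in that same order, starting from the reference, where the step has a 3.8 kcal/mol barrier at B3LYP-D3(BJ)/def2-SVP in the gas phase, in electronic energy, above the separated molecules. Next in line comes an 8.9 kcal/mol barrier at B3LYP-D3(BJ)/def2-TZVP//B3LYP-D3(BJ)/def2-SVP in the gas phase, in electronic energy, above the separated molecules. After it stands an 11.6 kcal/mol barrier at ωB97X-D/def2-TZVP//B3LYP-D3(BJ)/def2-SVP in the gas phase, in electronic energy, above the separated molecules. To close the set, there is an 8.5 kcal/mol barrier at M06-2X/6-31G(d)//B3LYP-D3(BJ)/def2-SVP in the gas phase, in electronic energy, above the separated molecules.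

Now the two ends of the step, the separate starting molecules against `CN/C(=N/c1ccccn1)OC=O`. What does each level say about the whole change? The reference level has a -20.4 kcal/mol reaction energy at B3LYP-D3(BJ)/def2-SVP in the gas phase, in electronic energy, between the separate, relaxed molecules of the two sides. Keeping the order, next comes a -14.1 kcal/mol reaction energy at B3LYP-D3(BJ)/def2-TZVP//B3LYP-D3(BJ)/def2-SVP in the gas phase, in electronic energy, between the separate, relaxed molecules of the two sides. Then there is a -16.3 kcal/mol reaction energy at ωB97X-D/def2-TZVP//B3LYP-D3(BJ)/def2-SVP in the gas phase, in electronic energy, between the separate, relaxed molecules of the two sides. The set ends with a -23.6 kcal/mol reaction energy at M06-2X/6-31G(d)//B3LYP-D3(BJ)/def2-SVP in the gas phase, in electronic energy, between the separate, relaxed molecules of the two sides.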